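`C[N:9]=[N+:3]=[N-:4].C/[CH:8]=[CH:6]\[N+](=O)[O-]`

Question: what does exchanging the propanoyl group on C6 for a nitro group do to the addition of the three-nitrogen chain across a carbon-carbon double bond, in barrier, transition state and reaction energy?

The nitro member is drawn as `C[N:9]=[N+:3]=[N-:4].C/[CH:8]=[CH:6]\[N+](=O)[O-]>>C[N:9]1[N:3]=[N:4][C@@H:8](C)[C@H:6]1[N+](=O)[O-]` and the propanoyl member as `C[N:9]=[N+:3]=[N-:4].CCC(=O)/[CH:6]=[CH:8]\C>>CCC(=O)[C@H:6]1[N:9](C)[N:3]=[N:4][C@H:8]1C`. In both, the double bond joins C6 and C8. A methyl group sits on C8 and another on N9, while C6 carries the varied group, bound through nitrogen in the nitro member and through the carbonyl carbon in the propanoyl member. The change therefore stands directly on an atom that gains a bond: N9-C6 forms at that carbon, and N4-C8 forms at the carbon bearing the methyl group. C6-C8 drops to a single bond, N9-N3 drops to a single bond, and a ring of five atoms closes.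

Three questions are open. How high is the barrier with each group? What happens at C6 and at C8 in each transition state? Where does each step end?

Unless the sentence names something else, read every energy as electronic energy at ωB97M-V/def2-TZVP on geometries from B3LYP-D3(BJ)/def2-SVP in the gas phase and every barrier as measured from the separated molecules. With the group on C6 as the one difference, going from the propanoyl member to the nitro member lowers the barrier in electronic energy above the separated molecules at ωB97M-V/def2-TZVP//B3LYP-D3(BJ)/def2-SVP in the gas phase by 1.7 kcal/mol, from 19.1 kcal/mol to 17.4 kcal/mol.

In each transition state the reacting atoms form a ring of five atoms, and the propanoyl member has its carbonyl group s-cis. By bond order is meant the Wiberg bond order in the IAO basis, by charge the IAO charge, at B3LYP-D3(BJ)/def2-SVP. How far along the path does each saddle point lie? In the calculation, the transition state is early in both members. And what of N9-C6, N4-C8 and the nitrogen ends N9 and N4? The two members are about the same in the mean share of their change in bond order that the two forming bonds have made, the charge on N9, the charge on N4 and the synchronicity, all at the transition state.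

The atom carrying the varied group comes next, and there the charge on C6 at the transition state of the propanoyl member, -0.18 e, is more negative than that at the transition state of the nitro member, -0.09 e. At the neighbouring carbon, the computed structures show a charge of -0.08 e on C8 at the transition state of the propanoyl member and a charge of -0.10 e on C8 at the transition state of the nitro member.

Past the saddle point both members reach the closed ring, and the reaction energy in electronic energy between the separate, relaxed molecules of the two sides at ωB97M-V/def2-TZVP//B3LYP-D3(BJ)/def2-SVP in the gas phase for the propanoyl member, -30.3 kcal/mol, is higher than that for the nitro member, -35.6 kcal/mol.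

The final comparison returns to the barrier, and the barrier in electronic energy above the separated molecules at B3LYP-D3(BJ)/def2-SVP in the gas phase for the propanoyl member, 13.9 kcal/mol, is higher than that for the nitro member, 11.6 kcal/mol.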